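Propane, a chain of three carbon atoms, meets a carbamic peracid, in which a carbonyl carbon bears an amino group and a hydroperoxy group: `N[C:7](=O)[O:9]O.C[CH2:5][CH3:3]>>C[CH:5]=[CH2:3].N[CH:7]=O.O[OH:9]`. As drawn, the products are propene, formamide and hydrogen peroxide. The bonds H3-C7 and H5-O9 form, and the bonds C3-H3, C5-H5 and C7-O9 break, within a ring of six reacting atoms. In the naming of the two molecules, partner A is `C[CH2:5][CH3:3]`, which bears C3, H5, C5 and H3, and partner B is `N[C:7](=O)[O:9]O`, which bears C7 and O9. In the computed path, where the path begins and where it ends, the molecules lie side by side in one complex.

Bond by bond, the Wiberg order (IAO basis, at B3LYP-D3(BJ)/def2-SVP) at the reactant end of the path, then at the transition state, then at the product end: H3-C7 0.00, 0.59, 0.90; H5-O9 0.00, 0.31, 0.82; C3-H3 0.96, 0.33, 0.00; C5-H5 0.94, 0.56, 0.02; C7-O9 1.03, 0.38, 0.00; C5-C3 1.03, 1.29, 1.93. A synchronicity of 1 would mean that the bonds that form or break (H3-C7, H5-O9, C3-H3, C5-H5 and C7-O9) have all gone through the same share of their change in bond order at the transition state; it is 0.86, and the bonds that only change their order are not counted in it.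

The IAO charges on the named atoms, at B3LYP-D3(BJ)/def2-SVP, in e, again at the reactant end of the path, the transition state and the product end: H3 0.11, 0.09, 0.10; C3 -0.37, -0.20, -0.31; C5 -0.21, -0.26, -0.11; H5 0.12, 0.24, 0.35; O9 -0.19, -0.31, -0.37; C7 0.58, 0.40, 0.32. C3 is the methyl carbon of propane that parts with H3 and becomes the methylene end of propene; at the transition state C3 is more positive than at the reactant end of the path, by 0.17 e, and than at the product end, by 0.11 e. C7 is the carbonyl carbon, placed between the amino nitrogen, the carbonyl oxygen and O9, and among the named atoms C7 has become more negative by 0.18 e on the way to the transition state, more than any other. For the hydrocarbon with its two departing hydrogen atoms H5 and H3, the calculation finds that partner A as a whole bears a net charge of +0.34 e at the transition state: it has given up that much negative charge to the other partner. Reactant end of the path, transition state, product end: in that order, the sum of the Wiberg orders of the changing bonds that end at one atom: C3 (C3-H3 and C5-C3): 1.99, 1.62, 1.93, the transition state's the lowest of the three; C7 (H3-C7 and C7-O9): 1.03, 0.97, 0.90, the transition state's neither the lowest nor the highest of the three by as much as 0.10. Lowest at the transition state, by 0.10 or more against both ends, in 84, neither lowest nor highest by that much in 15, highest in 1: that is how the sum of the orders of an atom's changing bonds stands in every 100 labelled carbon and hydrogen atoms, in the steps computed for this set as this one was, that have two or more such bonds and are more positive at the transition state than at either end of the path; C3 is among the 84 with the lowest sum at the transition state. For this transfer of H3 and H5 the computed step has a barrier in electronic energy above the separated molecules at ωB97M-V/def2-TZVP//B3LYP-D3(BJ)/def2-SVP in the gas phase that comes to 99.2 kcal/mol.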